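`C[N:8](O)/[C:4](O)=[N:9]\[CH2:1]C`

The bonds to be made and broken, C1-N8, C1-N9 and N8-C4, all lie in `C[N:8](O)/[C:4](O)=[N:9]\[CH2:1]C>>C[N:8](O)[CH2:1]C.O[C:4]#[N:9]`. A carbon-nitrogen bond forms, two carbon-nitrogen bonds break and a carbon-nitrogen double bond becomes a triple bond: this step and the other members of its class, steps that start from one molecule, taken from a public data set and computed anew, share this pattern of bonds. Of a structure only the changing bonds, and which of them have an atom in common, decide on membership; 9 non-hydrogen atoms is the largest member's size.

What is the starting molecule? It is an open chain built around C4, which has three neighbours: a hydroxyl group, N8 by a single bond and N9 by a double bond. N8 also bears a methyl group and a hydroxyl group. N9 bears an ethyl group, attached through its methylene carbon C1, which holds two hydrogens and the methyl end of the ethyl group.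

Which atoms exchange partners? C1-N9 breaks and C1-N8 forms, and the ethyl group passes from N9 to N8. N8-C4 breaks in the same step, and this parts the molecule in two. C4-N9 rises to a triple bond.

What do the reacting atoms make at the saddle point? There C1, N8, C4 and N9 form a ring of four atoms, and each edge of that ring is one of the changing bonds.

What is new in the products? In `C[CH2:1][N:8](C)O`, N8 carries the ethyl group as its third substituent. In `[N:9]#[C:4]O`, cyanic acid, C4 is left with its hydroxyl group and a triple bond to N9, which bears no substituent.

Gas phase, electronic energies, barriers from the minimum at the reactant end of the path; the geometries come from B3LYP-D3(BJ)/def2-SVP.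

At B3LYP/def2-SVP this step's barrier is 84.9 kcal/mol, at B3LYP-D3(BJ)/def2-SVP 83.5 kcal/mol: a move by -1.4 kcal/mol. Of its class 36 steps are computed alike: for them that move has a median of -0.8 kcal/mol, and eight of ten lie between -1.7 kcal/mol and -0.1 kcal/mol: this step lies inside that span. The class moves by -0.8 kcal/mol in the median, by less than its allowance; on a single step the median may help or not; for a next step computed alike expect the barrier at B3LYP-D3(BJ)/def2-SVP within 0.9 kcal/mol of its barrier at B3LYP/def2-SVP plus the class's median: it held in eight of ten or more of these steps. Taken as it is, this step's barrier at B3LYP/def2-SVP misses the one at B3LYP-D3(BJ)/def2-SVP by 1.4 kcal/mol; the sum with the median, 84.1 kcal/mol, is 0.6 kcal/mol off, within the allowance. This step is itself among the 36 steps counted.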